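`CCC/[C:4]([CH2:5]CC)=[O+:8]/[O-:7]>>CCC/[C:4](=[CH:5]/CC)[O:8][OH:7]` is the ethyl member and `c1cc(C/[C:4](=[O+:8]/[O-:7])[CH2:5]c2ccoc2)co1>>c1cc(C/[C:4]([O:8][OH:7])=[CH:5]/c2ccoc2)co1` is the 3-furyl member. The two reactions drawn here belong to one class: read from left to right, each is a 1,4-shift of a hydrogen from the syn alkyl group of a carbonyl oxide to its end oxygen. The single change between the two structures is the group on C5: an ethyl group in the ethyl member, a 3-furyl group in the 3-furyl member. Each reactant is a symmetric carbonyl oxide, so the same exchange appears on the second arm at C4: that arm is a propyl group in the ethyl member and a methylene carrying a further 3-furyl group in the 3-furyl member. The carbonyl oxide unit is drawn alike in both: C4 is double-bonded to O8, O8 bears a positive formal charge, and O7, singly bonded to O8, bears a negative one. C5 is a methylene carbon attached to C4, and H5 is one of its two hydrogens. The ethyl group is an open two-carbon chain; the 3-furyl group is a five-membered ring of four carbons and one oxygen, attached through a ring carbon with no bond to the ring oxygen. Either group is bonded directly to C5, an atom that loses a bond. In both reactions, the H5-O7 bond forms and the H5-C5 bond breaks. C5-C4 rises to a double bond and C4-O8 drops to a single bond. Each product is a neutral alkenyl hydroperoxide, with the former H5 on O7 and O8 attached to C4. C5 retains one hydrogen and its ethyl or 3-furyl group. Gaps of 1.0 kcal/mol or less are left uncalled; the two barriers have the same kind of zero: the reactant at its lowest located minimum; one set of geometries, from the gas phase, serves both media; all barriers here are electronic energies from one level, B3LYP-D3(BJ)/def2-SVP. For the ethyl member the barrier in the gas phase is 18.4 kcal/mol, for the 3-furyl member it is 19.6 kcal/mol; the ethyl member's is the lower by 1.2 kcal/mol. In a conductor-like polarizable continuum model of acetonitrile, the ethyl member has a barrier of 21.6 kcal/mol and the 3-furyl member one of 22.1 kcal/mol: the two lie 0.5 kcal/mol apart, too close to call. From the gas phase to the conductor-like model of acetonitrile the ethyl member's barrier moves by +3.2 kcal/mol and the 3-furyl member's by +2.5 kcal/mol; with its sign, as the 3-furyl member's barrier less the ethyl member's, the gap reads +1.2 kcal/mol and then +0.5 kcal/mol: a move of 0.7 kcal/mol. Across 82 counted pairs of 38 reactions in this class, the median size of a barrier's move is 2.2 kcal/mol, that of a gap's move 0.9 kcal/mol; 1.9 kcal/mol or less is the move of eight gaps in ten; 54 of the pairs have a gap that is called in the gas phase: in the conductor-like model of acetonitrile the order is kept in 46 of these, turned round in 1 and too close to call in 7; this pair is among those counted. Where a further pair of the class comes in, what the gap is in the gas phase serves as the estimate in the conductor-like model of acetonitrile, and eight of ten stay within 1.9 kcal/mol of that; a single barrier is another matter: its median move, 2.2 kcal/mol, is at least twice the gap's, 0.9 kcal/mol; these numbers are on the change of medium alone, not on how true the continuum model is. Here the gap moves by 0.7 kcal/mol, which is within the allowance of 1.9 kcal/mol; the ethyl member has the lower barrier in the gas phase; in the conductor-like model of acetonitrile the two are too close to call.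

How often such an estimate holds was counted on some computed cases of the class; for further cases it may hold less often.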